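To the forecaster, the step from `C[CH:2]([NH2:7])[CH:8](N)[CH:5]=O` to `C/[CH:2]=[CH:8]/N` and `[NH2:7][CH:5]=O` looked like a fragmentation in which the formyl group would pass from carbon to nitrogen while no hydrogen moved. As drawn, N7 sits on C2, the aldehyde carbon C5 sits on C8, and C2 is joined to C8, so the four atoms C2, N7, C5 and C8 can close a ring. The bond N7-C5 forms. The bond C8-C5 breaks. The bond C2-N7 breaks. The forecaster reasoned that a ring of four atoms would leave the orbitals poorly aligned and the angles unfavourable. It reasoned that breaking two sigma bonds in one step should be costly. The forecaster thought that the amine's attack on the carbonyl carbon would help somewhat, and that the amino group on C8 and the methyl group on C2 would support the emerging fragments. The barrier was therefore expected to lie beyond what an ordinary thermal process could reach. For the geometry, the forecaster pictured C2-N7 as stretched but still interacting. It expected C8-C5 to be the longer of the two breaking bonds, because the amino group on C8 should let that bond loosen readily. With one bond forming and two breaking to a middling degree, the forecaster judged that the transition state should lie in the middle of the path.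

The optimised saddle point has the reacting atoms in a ring of four atoms and shows a single imaginary frequency of 613i cm-1. The bond from C8 to the formyl carbon starts from a C8-C5 distance of 1.52 Å at the reactant end of the path, and the saddle point has a C8-C5 distance of 1.80 Å at the transition state. For this bond, the forecast of 2.05 Å for C8-C5 is 0.25 Å longer than the calculated value. The amine bond to C2 starts from a C2-N7 distance of 1.46 Å at the reactant end of the path and reaches a C2-N7 distance of 2.02 Å at the transition state. The forecast of 1.95 Å for C2-N7 is 0.07 Å shorter than the calculated value and counts as a hit. The guess that C8-C5 would be the longer of the two breaking bonds does not hold. The new bond to nitrogen appears with an N7-C5 distance of 1.55 Å.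

How much bonding remains at these distances is a question of bond orders; bond orders are Wiberg bond orders in the IAO basis and charges are IAO charges, at B3LYP-D3(BJ)/def2-SVP. In the calculation, the bond order of C2-N7 at the transition state, 0.42, is smaller than that of C8-C5, 0.59. The forming bond shows a bond order of 0.83 for N7-C5 at the transition state, and the carbon pair of the coming alkene shows a bond order of 1.21 for C8-C2. Bond by bond, N7-C5 stands at 63% of its change in bond order, C2-N7 stands at 59% of its change in bond order, and C8-C5 stands at 39% of its change in bond order. The three forming and breaking bonds have made 54% of their change in bond order on average. On the place of the saddle point along the path, the blind forecast that the transition state would be central holds: this is a central transition state.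

The height of the saddle point comes next, and what follows is electronic energy at ωB97M-V/def2-TZVP on geometries from B3LYP-D3(BJ)/def2-SVP in the gas phase wherever nothing else is named, with each barrier counted from the minimum at the reactant end of the path. The products lie at a reaction energy of -7.4 kcal/mol in electronic energy between the minima at the two ends of the path at ωB97M-V/def2-TZVP//B3LYP-D3(BJ)/def2-SVP in the gas phase. The computed climb is a barrier in electronic energy above the minimum at the reactant end of the path at ωB97M-V/def2-TZVP//B3LYP-D3(BJ)/def2-SVP in the gas phase that comes to 58.1 kcal/mol. Against this number, the blind forecast of 48.0 kcal/mol for the barrier in electronic energy above the minimum at the reactant end of the path at ωB97M-V/def2-TZVP//B3LYP-D3(BJ)/def2-SVP in the gas phase lies 10.1 kcal/mol under the calculated value.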